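Two bonds change their connectivity in `COC(=O)[c:3]1[c:11]([O:7][CH2:1][CH:8]=[CH2:12])[cH:5][cH:2][cH:4][cH:13]1>>COC(=O)[C:3]1=[CH:13][CH:4]=[CH:2][C@@H:5]([CH2:12][CH:8]=[CH2:1])[C:11]1=[O:7]`. The reactant as drawn is a benzene ring bearing an allyl ether next to a methyl ester group; the product is a cyclohexadienone with the allyl group on a ring carbon and the ester group kept. C5-C12 forms and O7-C1 breaks.

Atom by atom, the IAO charge, at B3LYP-D3(BJ)/def2-SVP, in e at the reactant end of the path, then at the transition state, then at the product end: C5 -0.16, -0.16, -0.15; C11 0.22, 0.28, 0.36; O7 -0.36, -0.44, -0.39; C1 -0.03, -0.15, -0.28; C8 -0.14, -0.16, -0.12; C12 -0.28, -0.20, -0.22; C2 -0.12, -0.12, -0.09; C4 -0.15, -0.16, -0.16; C13 -0.11, -0.10, -0.07; C3 -0.10, -0.11, -0.12.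

C1 is the methylene carbon of the allyl group, bonded to the ether oxygen O7 in the reactant and drawn as the terminal alkene carbon in the product. In the calculation, on the way to the transition state C1 has become more negative by 0.12 e: the largest such shift among the labelled atoms. About half of the shift in charge on the labelled atoms is done by the transition state.

Once more in the order reactant end of the path, transition state, product end, the bonds that change have these Wiberg orders (IAO basis, at B3LYP-D3(BJ)/def2-SVP): C5-C12 0.00, 0.36, 0.93; O7-C1 0.92, 0.27, 0.00; C11-O7 1.03, 1.48, 1.83; C1-C8 1.02, 1.52, 1.97; C5-C11 1.38, 1.17, 0.96; C8-C12 1.97, 1.42, 1.03; C5-C2 1.45, 1.27, 1.03; C11-C3 1.33, 1.15, 1.03; C2-C4 1.41, 1.55, 1.79; C4-C13 1.46, 1.30, 1.15.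

O7-C1 is the bond between the ether oxygen and the allyl methylene carbon, and C5-C12 joins the unsubstituted ring carbon beside the oxygen-bearing carbon to the far end of the allyl group. The six atoms C5, C11, O7, C1, C8 and C12 make up the ring of the transition state, which has a chair shape. Within that ring, at the transition state O7-C1, which breaks, has gone through 71% of its change in bond order, the most among the bonds that form or break, and C5-C12, which forms, through 39%, the least. The transition state has a single imaginary frequency of 367i cm-1; the stretching of the two forming and breaking bonds in that mode is shared about evenly: C5-C12 52%, O7-C1 48%. The methylene carbon C1 carries both the ether bond and its bond to the central allyl carbon C8. Reactant end of the path, transition state, product end: in that order, the sum of the Wiberg orders of the changing bonds that end at one atom: C1 (O7-C1 and C1-C8): 1.94, 1.79, 1.97, the transition state's the lowest of the three.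

For the passage of the allyl group from the ether oxygen to the ring carbon, the computed step has a barrier in electronic energy above the reactant at its lowest located minimum at ωB97M-V/def2-TZVP//B3LYP-D3(BJ)/def2-SVP in the gas phase that comes to 39.5 kcal/mol.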